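Let us look at what sits on the reacting atoms in the step on the board: `N#CC[N+:3]([B-:4](F)(F)[CH2:8][CH:7]=[CH2:1])=[CH2:2]>>N#CC[N:3]([B:4](F)F)[CH2:2][CH2:1][CH:7]=[CH2:8]`. On the left, N3 bears a formal plus charge, a methyl arm ending in a cyano group, and a double bond to the methylene C2. B4, with its formal minus charge, is bonded to N3, carries two fluorines and holds the allyl chain through C8. Along that chain, C7 is doubly bonded to the terminal C1. On the right, both formal charges are gone. The step drawn here, read from left to right, is a transfer of the allyl group from boron to the imine carbon within the adduct of an allylborane with an imine, over a ring of six, giving an aminoborane. C1-C2 forms and C8-B4 breaks. C7-C8 rises to a double bond, C1-C7 drops to a single bond, and N3-C2 drops to a single bond. The reacting atoms C1, C2, N3, B4, C8 and C7 form a ring of six at the transition state, a boat in the calculation.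

How high is this saddle point? And when we say "the barrier", which number do we mean? We need a convention: unless something else is named, barriers are counted from the reactant at its lowest located minimum and given in electronic energy, in the gas phase, at ωB97M-V/def2-TZVP//B3LYP-D3(BJ)/def2-SVP. On that convention, the step faces a 15.2 kcal/mol barrier at ωB97M-V/def2-TZVP//B3LYP-D3(BJ)/def2-SVP in the gas phase, in electronic energy, above the reactant at its lowest located minimum.

Now we walk along the kinds of energy. Zero-point energy enters next, and the step has a 15.7 kcal/mol barrier at ωB97M-V/def2-TZVP//B3LYP-D3(BJ)/def2-SVP in the gas phase, in electronic energy with zero-point energy, above the reactant at its lowest located minimum. In enthalpy, we write down a 14.8 kcal/mol barrier at ωB97M-V/def2-TZVP//B3LYP-D3(BJ)/def2-SVP in the gas phase, in enthalpy, above the reactant at its lowest located minimum. Free energy with harmonic modes brings us to a 17.3 kcal/mol barrier at ωB97M-V/def2-TZVP//B3LYP-D3(BJ)/def2-SVP in the gas phase, in free energy (harmonic, 1 atm), above the reactant at its lowest located minimum. Treating the low modes separately, we arrive at a 16.9 kcal/mol barrier at ωB97M-V/def2-TZVP//B3LYP-D3(BJ)/def2-SVP in the gas phase, in free energy (low modes after Grimme, 1 atm), above the reactant at its lowest located minimum. The standard state of a dissolved species is the reference concentration to which its free energy is referred. On that reference, the harmonic treatment gives a 17.3 kcal/mol barrier at ωB97M-V/def2-TZVP//B3LYP-D3(BJ)/def2-SVP in the gas phase, in free energy (harmonic, 1 M), above the reactant at its lowest located minimum. The separate treatment of the low modes, on the same reference, gives a 16.9 kcal/mol barrier at ωB97M-V/def2-TZVP//B3LYP-D3(BJ)/def2-SVP in the gas phase, in free energy (low modes after Grimme, 1 M), above the reactant at its lowest located minimum.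

What happens if we keep the geometries and change the level? In the calculation, one set of structures, the saddle point and the minima on both sides as optimised at B3LYP-D3(BJ)/def2-SVP, gives a barrier in electronic energy above the reactant at its lowest located minimum in the gas phase of 10.3 kcal/mol at B3LYP-D3(BJ)/def2-SVP, 12.4 kcal/mol at B3LYP/6-31G(d), 13.9 kcal/mol at M06-2X/6-311+G(d,p), 14.7 kcal/mol at ωB97X-D/6-311+G(d,p) and 15.2 kcal/mol at ωB97M-V/def2-TZVP. How far does each one stand from the level that built the geometries? We take them in turn. Set against B3LYP-D3(BJ)/def2-SVP, B3LYP/6-31G(d)//B3LYP-D3(BJ)/def2-SVP raises the barrier, counted from the reactant at its lowest located minimum, by 2.1 kcal/mol; both barriers are in electronic energy in the gas phase. Next, set against B3LYP-D3(BJ)/def2-SVP, M06-2X/6-311+G(d,p)//B3LYP-D3(BJ)/def2-SVP raises the barrier, counted from the reactant at its lowest located minimum, by 3.6 kcal/mol; both barriers are in electronic energy in the gas phase. And set against B3LYP-D3(BJ)/def2-SVP, ωB97X-D/6-311+G(d,p)//B3LYP-D3(BJ)/def2-SVP raises the barrier, counted from the reactant at its lowest located minimum, by 4.4 kcal/mol; both barriers are in electronic energy in the gas phase.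

Where does the step lead? The path ends with a -29.3 kcal/mol reaction energy at B3LYP-D3(BJ)/def2-SVP in the gas phase, in electronic energy, between the minima at the two ends of the path. The path also shows a -30.3 kcal/mol reaction energy at ωB97M-V/def2-TZVP//B3LYP-D3(BJ)/def2-SVP in the gas phase, in electronic energy, between the minima at the two ends of the path.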